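`COC[C@H](C)[CH:1]=[O+:7][BH3-:5]`

What exactly is meant by "the barrier" of this step, and how high is it?

Begin with the groups. C1 carries one hydrogen and a double bond to O7, which bears a positive formal charge. O7 is bonded to B5, which bears a negative formal charge and three hydrogens, one of them H5. Next to C1 stands a stereocentre with a methyl group and a methoxymethyl group. The whole step is drawn as `COC[C@H](C)[CH:1]=[O+:7][BH3-:5]>>COC[C@H](C)[CH2:1][O:7][BH2:5]`. Reading across the arrow, H5-C1 forms, B5-H5 breaks, and C1-O7 drops to a single bond.

The step drawn here, read from left to right, is a hydride shift from boron to carbon in the Lewis adduct of a borane and a carbonyl compound.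

From the structures alone, what should happen? The forecaster reasoned that coordination at O7 should polarise C1 and that the atoms should already be in place. It thought that the cyclic path should add some cost, and it judged the methyl and methoxymethyl groups unimportant. It expected a facile shift. The forecaster also expected a strongly downhill step. It reasoned that a neutral product should replace a charge-separated adduct, and that a strong carbon-hydrogen bond should replace a weaker boron-hydrogen bond. It assumed that a strong boron-oxygen bond should add to this gain.

Now we need a convention for the numbers. The level is ωB97M-V/def2-TZVP//B3LYP-D3(BJ)/def2-SVP in the gas phase and the energies are given in electronic energy, unless something else is named; a barrier is counted from the reactant at its lowest located minimum. On that footing, the saddle point stands at a 13.8 kcal/mol barrier in electronic energy above the reactant at its lowest located minimum at ωB97M-V/def2-TZVP//B3LYP-D3(BJ)/def2-SVP in the gas phase.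

The blind forecast of 8.0 kcal/mol for the barrier in electronic energy above the reactant at its lowest located minimum at ωB97M-V/def2-TZVP//B3LYP-D3(BJ)/def2-SVP in the gas phase came out 5.8 kcal/mol too low.

The starting point of the count is the first thing that can vary. The minimum at the reactant end of the path serves as a zero of its own, and from there the calculation has a 13.2 kcal/mol barrier in electronic energy above the minimum at the reactant end of the path at ωB97M-V/def2-TZVP//B3LYP-D3(BJ)/def2-SVP in the gas phase.

Next, keep the geometries and change the method. With the saddle point and the minima on both sides kept as optimised at B3LYP-D3(BJ)/def2-SVP, the barrier in electronic energy above the reactant at its lowest located minimum in the gas phase comes to 15.6 kcal/mol at B3LYP-D3(BJ)/def2-SVP, 14.6 kcal/mol at PBE0-D3(BJ)/def2-SVP, 13.5 kcal/mol at PBE0-D3(BJ)/def2-TZVP, 15.1 kcal/mol at ωB97X-D/def2-SVP and 13.8 kcal/mol at ωB97M-V/def2-TZVP.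

Three comparisons spell this out. Set against B3LYP-D3(BJ)/def2-SVP, PBE0-D3(BJ)/def2-SVP//B3LYP-D3(BJ)/def2-SVP moves the barrier, counted from the reactant at its lowest located minimum, by 1.0 kcal/mol, which counts as about the same, both in electronic energy in the gas phase. In the next, set against B3LYP-D3(BJ)/def2-SVP, PBE0-D3(BJ)/def2-TZVP//B3LYP-D3(BJ)/def2-SVP lowers the barrier, counted from the reactant at its lowest located minimum, by 2.1 kcal/mol, both in electronic energy in the gas phase. In the third, set against B3LYP-D3(BJ)/def2-SVP, ωB97X-D/def2-SVP//B3LYP-D3(BJ)/def2-SVP moves the barrier, counted from the reactant at its lowest located minimum, by 0.5 kcal/mol, which counts as about the same, both in electronic energy in the gas phase.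

Four continuum settings come last. Going from the gas phase to a conductor-like polarizable continuum model of toluene at B3LYP-D3(BJ)/def2-SVP, in electronic energy, raises the barrier, counted from the reactant at its lowest located minimum, by 1.9 kcal/mol. For the second, going from the gas phase to the SMD (solvation model based on density) continuum model of toluene at B3LYP-D3(BJ)/def2-SVP, in electronic energy, raises the barrier, counted from the reactant at its lowest located minimum, by 1.8 kcal/mol. For the third, going from the gas phase to a conductor-like polarizable continuum model of acetonitrile at B3LYP-D3(BJ)/def2-SVP, in electronic energy, raises the barrier, counted from the reactant at its lowest located minimum, by 3.3 kcal/mol. For the fourth, going from the gas phase to the SMD (solvation model based on density) continuum model of acetonitrile at B3LYP-D3(BJ)/def2-SVP, in electronic energy, raises the barrier, counted from the reactant at its lowest located minimum, by 3.7 kcal/mol.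

And where does the step lead? The path ends with a reaction energy of -38.4 kcal/mol in electronic energy between the minima at the two ends of the path at ωB97M-V/def2-TZVP//B3LYP-D3(BJ)/def2-SVP in the gas phase. The geometry's own method has a reaction energy of -37.7 kcal/mol in electronic energy between the minima at the two ends of the path at B3LYP-D3(BJ)/def2-SVP in the gas phase. The two sides yield a reaction energy of -39.0 kcal/mol in electronic energy between the separate, relaxed molecules of the two sides at ωB97M-V/def2-TZVP//B3LYP-D3(BJ)/def2-SVP in the gas phase.

The blind forecast of -36.0 kcal/mol for the reaction energy in electronic energy between the separate, relaxed molecules of the two sides at ωB97M-V/def2-TZVP//B3LYP-D3(BJ)/def2-SVP in the gas phase came out 3.0 kcal/mol too high.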